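Start with the drawing: `c12[C@]3(N(C(=O)N(c1[c:3]c(Cl)c([N+](=O)[O-])c2)C[CH:7]=[CH2:5])C)C(NC(N3)=O)=O>>O=[N+](c1cc2c3[c:3](c1Cl)[CH2:5][CH:7]CN3C(=O)N(C)[C@]12NC(NC1=O)=O)[O-]`. C3 is the benzene ring carbon with the unpaired electron. One ring neighbour of C3 bears the chlorine, and the nitro group sits on the next carbon along. The other ring neighbour of C3 bears a nitrogen, and that nitrogen carries the allyl group: a methylene, then C7, then the terminal C5, with C7 and C5 joined by a double bond. In the reactant C5 and C3 are unbonded.

The step is an attack of an aryl radical on an allyl group that makes a six-membered ring. One bond forms, C5-C3. C5-C7 turns into a single bond, and in the product the unpaired electron sits on C7.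

How close are C5 and C3 at the transition state? How long is C5-C7 there? How high does the barrier lie, and where does the step finish?

For the double bond, the optimised structure has C5-C7 at 1.32 Å in the path's first minimum. Next come C5-C3 measuring 2.36 Å at the transition state and C5-C7 measuring 1.34 Å in the transition state. The closed ring has C5-C3 at 1.51 Å at the end of the path and C5-C7 measuring 1.48 Å at the path's end.

Now the energy. For the energies, the scale is gas-phase free energy (298 K and 1 atm, low modes treated after Grimme), from the starting minimum. A neural network potential named OrbMol v2 produced both energies and geometries. The computation gives a barrier that comes to 3.1 kcal/mol. Over the whole step there is a reaction energy that comes to -38.6 kcal/mol between the two end minima. The barrier rests on one initial conformer. The potential approximates ωB97M-V/def2-TZVPD.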